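`CC(=O)N[C@H]1C[C@@H:7]2[CH:3]=[N:4][C@H:8]1[N:9]=[N:2]2`

A: C7 and C8 are the two bridgeheads of the reactant, and three two-atom bridges join them: C3 and N4, N2 and N9, and a pair of carbons. That pair is a methylene on the side of C7 and, on the side of C8, a ring carbon that carries the acetamido group. Here is the step: `CC(=O)N[C@H]1C[C@@H:7]2[CH:3]=[N:4][C@H:8]1[N:9]=[N:2]2>>CC(=O)N[C@H]1C[CH:7]=[CH:3][N:4]=[CH:8]1.[N:2]#[N:9]`.

B: So what must change?

A: C7-N2 breaks and N9-C8 breaks. C7-C3 rises to a double bond, C8-N4 rises to a double bond, and N4-C3 drops to a single bond. N2 and N9 leave with a triple bond between them. What remains is a six-membered ring that still holds the acetamido group. The step drawn here, read from left to right, is a retro-Diels-Alder loss of dinitrogen from the bicyclic adduct of an azine and an alkene.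

B: How high is the saddle point, and how far does that number differ from level to level?

A: The saddle point and the minima on both sides were optimised at B3LYP-D3(BJ)/def2-SVP, and every other level is a single point on those geometries. The level is B3LYP-D3(BJ)/def2-SVP in the gas phase and the energies are given in electronic energy, unless something else is named; a barrier is counted from the reactant at its lowest located minimum.

B: Take the shifts first. What does B3LYP/6-31G(d) do to the barrier?

A: Here, in electronic energy in the gas phase, the change from B3LYP-D3(BJ)/def2-SVP to B3LYP/6-31G(d)//B3LYP-D3(BJ)/def2-SVP moves the barrier, counted from the reactant at its lowest located minimum, by 0.2 kcal/mol, which counts as about the same.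

B: And B3LYP/def2-SVP?

A: For that one, in electronic energy in the gas phase, the change from B3LYP-D3(BJ)/def2-SVP to B3LYP/def2-SVP//B3LYP-D3(BJ)/def2-SVP moves the barrier, counted from the reactant at its lowest located minimum, by 0.2 kcal/mol, which counts as about the same.

B: Then M06-2X/def2-TZVP?

A: With it, in electronic energy in the gas phase, the change from B3LYP-D3(BJ)/def2-SVP to M06-2X/def2-TZVP//B3LYP-D3(BJ)/def2-SVP raises the barrier, counted from the reactant at its lowest located minimum, by 2.2 kcal/mol.

B: And ωB97M-V/def2-TZVP?

A: Next, in electronic energy in the gas phase, the change from B3LYP-D3(BJ)/def2-SVP to ωB97M-V/def2-TZVP//B3LYP-D3(BJ)/def2-SVP raises the barrier, counted from the reactant at its lowest located minimum, by 3.5 kcal/mol.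

B: And the last one?

A: Finally, in electronic energy in the gas phase, the change from B3LYP-D3(BJ)/def2-SVP to ωB97X-D/6-311+G(d,p)//B3LYP-D3(BJ)/def2-SVP raises the barrier, counted from the reactant at its lowest located minimum, by 3.9 kcal/mol.

B: Now the barriers themselves, in the same order.

A: The barrier in electronic energy above the reactant at its lowest located minimum in the gas phase, always with the saddle point and the minima on both sides as optimised at B3LYP-D3(BJ)/def2-SVP, comes to 7.4 kcal/mol at B3LYP-D3(BJ)/def2-SVP, 7.1 kcal/mol at B3LYP/6-31G(d), 7.2 kcal/mol at B3LYP/def2-SVP, 9.6 kcal/mol at M06-2X/def2-TZVP, 10.9 kcal/mol at ωB97M-V/def2-TZVP and 11.3 kcal/mol at ωB97X-D/6-311+G(d,p).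

B: And the reaction energies, in that order again?

A: For the loss of dinitrogen, the calculation has a reaction energy in electronic energy between the separate, relaxed molecules of the two sides at B3LYP-D3(BJ)/def2-SVP in the gas phase that comes to -30.0 kcal/mol. Then comes a reaction energy in electronic energy between the separate, relaxed molecules of the two sides at B3LYP/6-31G(d)//B3LYP-D3(BJ)/def2-SVP in the gas phase that comes to -32.6 kcal/mol, and next a reaction energy in electronic energy between the separate, relaxed molecules of the two sides at B3LYP/def2-SVP//B3LYP-D3(BJ)/def2-SVP in the gas phase that comes to -34.7 kcal/mol.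

B: The other three?

A: One is a reaction energy in electronic energy between the separate, relaxed molecules of the two sides at M06-2X/def2-TZVP//B3LYP-D3(BJ)/def2-SVP in the gas phase that comes to -34.8 kcal/mol, and another is a reaction energy in electronic energy between the separate, relaxed molecules of the two sides at ωB97M-V/def2-TZVP//B3LYP-D3(BJ)/def2-SVP in the gas phase that comes to -32.9 kcal/mol. The last is a reaction energy in electronic energy between the separate, relaxed molecules of the two sides at ωB97X-D/6-311+G(d,p)//B3LYP-D3(BJ)/def2-SVP in the gas phase that comes to -31.8 kcal/mol.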